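`C[C:5]#[N+:1][CH2-:7].O=[N+]([O-])/[CH:9]=[CH:2]/C1CC1`

Student: When these two molecules join into a ring, what happens to which bond, and where along the way does the energy peak?

Start with the bonds, named by their atoms. C5-C9 forms and C7-C2 forms. These are the two links that tie the partners to each other. The whole change, with labels on the reacting atoms, is `C[C:5]#[N+:1][CH2-:7].O=[N+]([O-])/[CH:9]=[CH:2]/C1CC1>>C[C:5]1=[N:1][CH2:7][C@@H:2](C2CC2)[C@@H:9]1[N+](=O)[O-]`.

Now read the two partners as drawn. The first, `C[C:5]#[N+:1][CH2-:7]`, is a chain of three reacting atoms: C7 is a methylene end carrying a formal negative charge, N1 in the middle carries a formal positive charge, and C5 is triply bonded to N1 and bears a methyl group. The second, `O=[N+]([O-])/[CH:9]=[CH:2]/C1CC1`, is an alkene. Its carbon C9 carries the nitro group and its carbon C2 carries the cyclopropyl ring, with the two groups trans across the double bond.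

In the product, `C[C:5]1=[N:1][CH2:7][C@@H:2](C2CC2)[C@@H:9]1[N+](=O)[O-]`, the atoms C5, N1, C7, C2 and C9 are joined in a closed loop, so a five-membered ring has been made. C9-C2 drops to a single bond, and C5-N1 drops from a triple to a double bond. The nitro group is still on C9, the cyclopropyl group still on C2, and both of these carbons are now stereocentres.

That leaves several things the drawings do not tell. How high is the climb? Where on the path does the transition state lie? Does the path pass through one stage or several? And how do the two new bonds stand at each point we look at?

Two conventions are needed to read the numbers. On the energies, what follows is electronic energy at B3LYP-D3(BJ)/def2-SVP in the gas phase wherever nothing else is named, with each barrier counted from the complex of the two partners. On the bonds, the bond orders are of Wiberg's kind, in the IAO basis.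

Go to the reactant end and look at the two pairs of carbon atoms that are to be joined, their distances and what bond order lies between them: at 1% of the stretch of the path in which the bonds change the electronic energy at B3LYP-D3(BJ)/def2-SVP in the gas phase is 2.3 kcal/mol above the complex of the two partners, with C5-C9 at 2.75 Å (bond order 0.05), C7-C2 at 2.94 Å (0.08).

The next thing to look for is the top of the profile. According to the calculation, the transition state lies at 35% of the stretch of the path in which the bonds change. Look at the same two carbon pairs there: at 35% of the stretch of the path in which the bonds change the electronic energy at B3LYP-D3(BJ)/def2-SVP in the gas phase is 4.2 kcal/mol above the complex of the two partners, with C5-C9 at 2.54 Å (bond order 0.14), C7-C2 at 2.46 Å (0.25). As a verdict on its position, judged by how far the bond changes have come, the transition state is early.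

How high is that top? The path's own level yields a barrier in electronic energy above the complex of the two partners at B3LYP-D3(BJ)/def2-SVP in the gas phase that comes to 4.2 kcal/mol. A second energy evaluation on the same geometries yields a barrier in electronic energy above the complex of the two partners at ωB97M-V/def2-TZVP//B3LYP-D3(BJ)/def2-SVP in the gas phase that comes to 5.4 kcal/mol.

Do the two new bonds change side by side? For the bond between the methyl-bearing carbon and the nitro-bearing carbon, C5-C9 reaches half of its change at 67% of the stretch of the path in which the bonds change. For the bond from the methylene end, C7-C2 reaches half of its change at 52% of that stretch. As to the shape of the whole profile, the path runs in one stage.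

Finally go to the product end and look once again at the two carbon pairs, which now belong to the ring: at 100% of the stretch of the path in which the bonds change the electronic energy at B3LYP-D3(BJ)/def2-SVP in the gas phase is 48.0 kcal/mol below the complex of the two partners, with C5-C9 at 1.71 Å (bond order 0.87), C7-C2 at 1.59 Å (0.95).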